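Look at the groups first. The reaction as drawn is `C/[N:4]=[C:3](C)/[CH:2]=[C:7](/C)[O:1][C:9](C)=O>>C[N:4](/[C:3](C)=[CH:2]\[C:7](C)=[O:1])[C:9](C)=O`. On the left, N4 carries a methyl group and is double-bonded to C3, which carries a methyl group of its own. C3 is joined to C2, a carbon with one hydrogen, and C2 is double-bonded to C7. C7 carries a third methyl group and the oxygen O1, and O1 carries an acetyl group, whose carbonyl carbon is C9. So the open chain runs N4, C3, C2, C7, O1, with an imine nitrogen at one end and an acetylated oxygen at the other. The acetyl group has a methyl group on C9 and a carbonyl oxygen, which carries no label and keeps its double bond to C9 on both sides of the equation.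

On the right, N4 carries three carbons: its methyl group, C3 and C9. That makes it an amide nitrogen. C7 is now a ketone carbon, holding its methyl group, C2 and O1. No atom is lost or gained, so the two sides are isomers, and the acetyl group has moved from oxygen to nitrogen. N4-C9 forms and O1-C9 breaks. Along the chain, C3-C2 rises to a double bond, C7-O1 rises to a double bond, N4-C3 drops to a single bond and C2-C7 drops to a single bond.

How high is the barrier to that acetyl shift? Energies are electronic, at B3LYP-D3(BJ)/def2-SVP; the barrier is counted from the minimum at the reactant end of the path; each number in a solvent rests on single points at the gas-phase geometries and is set against the gas phase; 0.5 kcal/mol or less counts as about the same. For this shift the calculation finds a barrier of 5.9 kcal/mol in the gas phase. The atom in transit is C9, handed from O1 to N4. The conductor-like model lowers the barrier by 2.3 kcal/mol in acetonitrile and lowers it by 1.2 kcal/mol in toluene. The methyl groups stay on N4, C3 and C7 throughout the step. SMD lowers the barrier by 2.3 kcal/mol in acetonitrile and lowers it by 1.4 kcal/mol in toluene. For each solvent the two continuum models, the conductor-like one and SMD, give barriers within 0.5 kcal/mol of each other. By charge is meant the IAO charge. The labelled atoms are N4, the imine nitrogen; C3, the imine carbon; C2, the carbon with one hydrogen; C7, the carbon bearing oxygen; O1, the oxygen on the acetyl group; and C9, the acetyl carbonyl carbon; at them N4-C9 forms, O1-C9 breaks, C3-C2 and C7-O1 rise to double bonds, and N4-C3 and C2-C7 drop to single bonds. Signs aside, the labelled atoms bear about as much charge at the transition state as at the reactant end of the path. Of every 100 steps computed alike whose labelled atoms bear about as much charge, signs aside, at the transition state, acetonitrile in the conductor-like model lowers the barrier in 51, leaves it about the same in 33 and raises it in 16: this step is one of the 51 with the lower barrier; in SMD acetonitrile lowers this step's barrier.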